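The bonds stay the same on both sides of this step, and start and end share one drawing. Here is the molecule: `[NH:1](C(Nc1cc(c(F)cc1)Cl)=S)[C@@H:8]1[CH2:6][CH2:5][CH2:3][CH2:4][C@@H:2]1[O:7]Cc1ccccc1`. I follow the ring atoms C8, C6, C5, C3, C4 and C2, the part that moves. What happens here is a cyclohexane ring moving out of its chair. I look at the two neighbours on that ring. C8 holds N1, a thiourea nitrogen, and the thiourea leads on to a phenyl ring with chlorine and fluorine. C2 holds O7, the oxygen of a benzyl ether. N1 on C8 is equatorial and O7 on C2 is axial in the starting chair. I note where the numbers come from. The source of both energies and geometries is OrbMol v2, a neural network potential. The ring sets out as a chair and finishes as a twist-boat.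

The forecaster began from plain cyclohexane, reasoning that these ring carbons should behave much like the parent, and asked only how the substituents shifted its familiar costs. The axial benzyl ether on C2 was judged to suffer mild crowding from the axial hydrogens on C3 and C6, but oxygen was small, and leaving the chair was thought to trim both figures by a little. The hydrogen on N1, gauche to O7, was taken to donate a hydrogen bond to the ether oxygen, a contact that mattered in the gas phase and helped stabilise the start. At the barrier, the forecaster reasoned, the partly flattened ring pushed the N1-C8-C2-O7 torsion toward eclipsing, which strained that contact and offset the relief at the oxygen. The twist-boat could reopen the torsion to a gauche-like angle, letting the hydrogen bond largely survive while the benzyl and aryl arms adapted. The forecast therefore settled on a barrier near the parent's and an end point at or slightly below the parent's.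

I turn to the calculation. The potential aims to copy ωB97M-V with def2-TZVPD. Now I take the numbers in order. Counting starts at the starting minimum, with gas-phase electronic energy. I find a climb of 10.9 kcal/mol to the saddle point. The barrier rests on one initial conformer. The guess for the barrier, 10.8 kcal/mol, was 0.1 kcal/mol too low. The end lies 5.8 kcal/mol above the start. The guess for end minus start, 5.2 kcal/mol, proved 0.6 kcal/mol too low. I also read a return barrier of 5.1 kcal/mol. What does the ring do on its way up? The total pucker of the ring reads 0.57 Å at the top of the barrier, against 0.57 Å in the chair and 0.77 Å in the twist-boat. I stop at the edge of this one path. Whether this chair is the lower of the two was not computed. Other ways out of this chair, and the other chair, were not computed.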